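`CCC(=O)[C:1](C)(C)[c:6]1[n:2][o:5][c:8](=O)[o:7]1`

The question is which molecules stand on each side of this step, and which bonds between the labelled atoms are new or gone. C6, a ring carbon, carries C1 outside the ring and has N2 and O7 as its ring neighbours; C1 bears two methyl groups and the carbonyl carbon of a propanoyl group; N2 is bonded to O5, and C8 stands between O5 and O7 with a doubly bonded oxygen of its own. The step as drawn is `CCC(=O)[C:1](C)(C)[c:6]1[n:2][o:5][c:8](=O)[o:7]1>>CCC(=O)[C:1](C)(C)[N:2]=[C:6]=[O:7].O=[C:8]=[O:5]`. As drawn, from left to right, this step is a loss of carbon dioxide from a dioxazolone to an isocyanate (the Lossen type). The reactant `CCC(=O)[C:1](C)(C)[c:6]1[n:2][o:5][c:8](=O)[o:7]1` is one molecule and holds a ring of five atoms. The product side holds two molecules: the isocyanate `CCC(=O)[C:1](C)(C)[N:2]=[C:6]=[O:7]` and carbon dioxide `O=[C:8]=[O:5]`, which is made of C8, O5 and the exocyclic oxygen. The one new bond is C1-N2. Three bonds are gone: C1-C6, N2-O5 and C8-O7. C6-O7 rises to a double bond in the isocyanate, and O5-C8 rises to a double bond in carbon dioxide. In the isocyanate, N2 has C1 and C6 as its two neighbours, and C6 has N2 and O7 as its two neighbours. The geometries come from B3LYP-D3(BJ)/def2-SVP and stay the same at both levels; the energies are electronic, in the gas phase; reaction energies are differences between the separate, relaxed molecules of the two sides. At B3LYP/def2-SVP this step's reaction energy is -46.3 kcal/mol; at B3LYP-D3(BJ)/def2-SVP it is -41.9 kcal/mol, a shift of +4.4 kcal/mol. Among the 256 steps counted for this class, the shift has its median at +3.5 kcal/mol; +3.2 kcal/mol to +4.2 kcal/mol holds eight of ten; among those counted, this step lies over that span. For a further step of this class, its reaction energy at B3LYP/def2-SVP plus 3.5 kcal/mol stands for the one at B3LYP-D3(BJ)/def2-SVP, give or take 0.7 kcal/mol, as far as that span reaches from the median; the margin tells how well the one level can stand in for the other in this class, not how accurate either is. For this step the rule yields -46.3 kcal/mol plus 3.5 kcal/mol, that is -42.8 kcal/mol; the calculation at B3LYP-D3(BJ)/def2-SVP has -41.9 kcal/mol, a gap of 0.9 kcal/mol, outside the margin.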